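`C/[CH:7]=[CH:2]/[CH2:1][O:8]/[CH:9]=[CH:5]\C#N>>C[C@H:7]([CH:2]=[CH2:1])[C@H:5](C#N)[CH:9]=[O:8]`

`CO/[CH:5]=[CH:9]\[O:8][CH2:1]/[CH:2]=[CH:7]/C>>CO[C@H:5]([C@@H:7](C)[CH:2]=[CH2:1])[CH:9]=[O:8]`

The two reactions drawn here belong to one class: read from left to right, each is a Claisen-type [3,3]-sigmatropic rearrangement of an allyl vinyl or allyl aryl ether, sulfide or amine.

Both reactants share one skeleton: the ether oxygen O8 joins a methylene carbon C1 to a vinyl carbon C9. C1 is bonded to C2, C2 is double-bonded to C7, and C7 carries a methyl group; C9 is double-bonded to C5. In both reactions C5-C7 forms and O8-C1 breaks. In the same step C9-O8 rises to a double bond, C1-C2 rises to a double bond, C5-C9 drops to a single bond and C2-C7 drops to a single bond. One group differs, and it sits on C5, an atom that gains a bond: the cyano member has a cyano group there, the methoxy member a methoxy group. Each product is an aldehyde with C9 as its carbonyl carbon and O8 as its carbonyl oxygen. C5 bears the aldehyde carbon and the varied group, and C7 bears a methyl group and a vinyl group built from C2 and C1.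

For either member a barrier is the height above the reactant at its lowest located minimum; one set of geometries, from B3LYP-D3(BJ)/def2-SVP, serves both levels; all barriers here are electronic energies in the gas phase; gaps of 1.0 kcal/mol or less are left uncalled. Each member's transition state is a boat; the chair paths are not compared here. At B3LYP-D3(BJ)/def2-SVP the calculation gives 29.6 kcal/mol for the cyano member and 25.7 kcal/mol for the methoxy member; the methoxy member's is the lower by 3.9 kcal/mol. At ωB97M-V/def2-TZVP one finds a barrier of 34.6 kcal/mol for the cyano member and of 33.8 kcal/mol for the methoxy member, a gap of 0.8 kcal/mol: too close to call. With the change of level the cyano member's barrier moves by +5.0 kcal/mol and the methoxy member's by +8.1 kcal/mol: the gap (the methoxy member's barrier less the cyano member's) goes from -3.9 kcal/mol to -0.8 kcal/mol and so moves by 3.1 kcal/mol. For the 1,459 pairs counted in this class, which 1,490 reactions make up, the sizes of the moves have these medians: 6.2 kcal/mol for a barrier, 0.5 kcal/mol for a gap; for eight of ten gaps the move is 1.1 kcal/mol or less; of the 841 pairs whose gap is called at B3LYP-D3(BJ)/def2-SVP, the order at ωB97M-V/def2-TZVP is the same in 701, the reverse in 2 and too close to call in 138; the count takes in this pair too. Should a further pair of this class come up, the gap at B3LYP-D3(BJ)/def2-SVP carries over to ωB97M-V/def2-TZVP as it is, within 1.1 kcal/mol in eight cases of ten; a barrier by itself moves by 6.2 kcal/mol in the median, at least twice as far as a gap (0.5 kcal/mol); how true either level is lies outside these numbers. The gap of this pair moves by 3.1 kcal/mol, which lies beyond the 1.1 kcal/mol that covers eight cases of ten; the pair's order, called at B3LYP-D3(BJ)/def2-SVP, comes too close to call at ωB97M-V/def2-TZVP.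

How often such an estimate holds was counted on some computed cases of the class; for further cases it may hold less often.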